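The drawing puts a carbonyl group on each reacting carbon: `O=C(C(F)(F)F)[C:4]#[N+:9][S-:6].CN(C)C(=O)[C:1]#[N:8]>>CN(C)C(=O)[c:1]1[s:6][n:9][c:4](C(=O)C(F)(F)F)[n:8]1`. C4 is bonded to the carbonyl carbon of a trifluoromethyl ketone, and C1 is bonded to the carbonyl carbon of a dimethylamide group. As drawn, from left to right, this step is a 1,3-dipolar cycloaddition of a nitrile sulfide to a nitrile. Two molecules stand on the left. One is the nitrile sulfide: C4 is triple-bonded to N9, N9 bears a positive formal charge, and S6, at the end of the chain, bears a negative one. The other is a cyano amide: C1 is triple-bonded to N8, and N8 has no other neighbour. None of the reacting atoms carries a hydrogen. One molecule stands on the right, and it has no formal charges. It holds one five-membered ring. Around that ring lie C1, S6, N9, C4 and N8, and N8 is bonded back to C1. Two bonds are new: C4-N8 joins the nitrogen of the cyano group to the carbon of the nitrile sulfide, and S6-C1 joins the sulfur to the carbon of the cyano group. No bond is gone outright. C4-N9 and N8-C1 are triple bonds on the left; on the right each is a ring bond, and in a drawing of alternating single and double bonds each stands as a double bond. N8 now lies between the two carbons that carry the carbonyl groups, and S6 has N9 and C1 as its neighbours. Each reaction energy is taken between the separate, relaxed molecules of the two sides; the two levels differ in how the energy is computed, not in the structures: the geometries are those of B3LYP-D3(BJ)/def2-SVP; the comparison is of electronic energies in the gas phase. This step's reaction energy reads -59.6 kcal/mol at M06-2X/def2-TZVP and -65.2 kcal/mol at ωB97M-V/def2-TZVP: a shift of -5.6 kcal/mol. Within the class, over 61 counted steps, shifts run from -5.6 kcal/mol to -4.2 kcal/mol in eight cases of ten, with a median of -5.0 kcal/mol; this step, one of those counted, lies at the lower end of that span. As to a further step of the class, the estimate of the reaction energy at ωB97M-V/def2-TZVP is the value at M06-2X/def2-TZVP less 5.0 kcal/mol, with a margin of 0.8 kcal/mol, as far as that span reaches from the median; such a margin covers the move from one level to the other and says nothing of the error left at the second. For this step the rule yields -59.6 kcal/mol less 5.0 kcal/mol, that is -64.6 kcal/mol; at ωB97M-V/def2-TZVP the calculation gives -65.2 kcal/mol; the two values lie 0.6 kcal/mol apart, inside the margin.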